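I start with what the forecaster had. It could see the structures, the bonds that change, the level and the medium. It could not see one energy, length or charge from the calculation.

So I read the step as drawn: `O[CH3:9].N/[CH:4]=[N:2]/O>>N[CH:4]([NH:2]O)[CH2:9]O`. Partner A is `[CH3:9]O`, which bears H9 and C9, and partner B is `N/[CH:4]=[N:2]/O`, which bears N2 and C4. I go through the atoms. C9 carries a hydroxyl group and three hydrogens, and H9 is one of them. C4 carries an amino group and one hydrogen, and it is doubly bonded to N2. N2 carries a hydroxyl group. I list the changes. C9-H9 breaks. C9-C4 forms. H9-N2 forms. C4-N2 drops to a single bond. The four atoms C9, H9, N2 and C4 make a ring of four atoms at the transition state.

Now the forecast, in its own terms. The forecaster mistook this for a group transfer of the ene type with a weak ene component, though partner A has no π bond and the step is a direct addition of C9-H9 across C4-N2. It expected a four-centre hydrogen transfer to be orbitally awkward. It mistook C9-H9, which is α to the hydroxyl oxygen and somewhat weakened by it, for an unactivated bond, and thought such a bond with no conjugated push would make matters worse. The forecaster argued that nothing here resembled an allylic hydrogen or a polarized enophile, but it was mistaken on the second point, since the C4-N2 double bond is polarized towards nitrogen. It guessed a barrier from those points.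

The forecaster judged the trade of bonds to be roughly balanced. It concluded that the transition state would be central. It expected the hydrogen transfer to be well advanced at the saddle point. It reasoned that carbon-carbon formation would lag hydrogen motion in a four-centre step, so C9-C4 should still be long. It guessed one length for H9-N2 and one for C9-C4.

I leave the forecast there and turn to the calculation. My order is fixed: the path, the height, the lengths, the position. The path runs in one stage. The frontier orbitals of the two partners come next. The gap from the HOMO of partner B to the LUMO of partner A at B3LYP-D3(BJ)/def2-SVP, 7.1 eV, is smaller than the gap from the HOMO of partner A to the LUMO of partner B at B3LYP-D3(BJ)/def2-SVP, 8.2 eV.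

Now the height, and I need the convention for it. Unless something else is named, an energy here is an electronic energy at M06-2X/def2-TZVP on geometries from B3LYP-D3(BJ)/def2-SVP in the gas phase, and a barrier is counted from the separated molecules. I begin with what each partner pays to reach its shape at the saddle point. The electronic distortion energy of partner B at B3LYP-D3(BJ)/def2-SVP in the gas phase, 13.4 kcal/mol, is smaller than that of partner A, 44.7 kcal/mol. I write out the whole balance. The 44.7 kcal/mol of electronic energy to distort partner A, the 13.4 kcal/mol of electronic energy to distort partner B and the electronic interaction energy of 24.9 kcal/mol between them add up to the barrier of 83.0 kcal/mol in electronic energy above the separated molecules at B3LYP-D3(BJ)/def2-SVP in the gas phase. One more figure settles the height: the calculation gives an 87.3 kcal/mol barrier in electronic energy above the separated molecules at M06-2X/def2-TZVP//B3LYP-D3(BJ)/def2-SVP in the gas phase. The blind forecast of 60.0 kcal/mol for the barrier in electronic energy above the separated molecules at M06-2X/def2-TZVP//B3LYP-D3(BJ)/def2-SVP in the gas phase lies 27.3 kcal/mol under the calculated value.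

On to the lengths. I take the carbon-carbon contact. The finished bond stands at a C9-C4 distance of 1.54 Å at the product end of the path. The optimised structure has a C9-C4 distance of 2.21 Å at the transition state. The forecast of 2.15 Å for C9-C4 is 0.06 Å shorter than the calculated value and counts as a hit.

Next I go to the hydrogen. The finished bond to nitrogen stands at an H9-N2 distance of 1.02 Å at the product end of the path. The saddle point shows an H9-N2 distance of 1.29 Å at the transition state. The forecast of 1.40 Å for H9-N2 is 0.11 Å longer than the calculated value. The calculation has a C9-H9 distance of 1.11 Å at the reactant end of the path and a C9-H9 distance of 1.56 Å at the transition state.

Lengths alone leave one question open: how far has each bond come? I need bond orders for that. The charges are IAO charges and the bond orders are of Wiberg's kind, in the IAO basis, at B3LYP-D3(BJ)/def2-SVP. I take the two new bonds. C9-C4 has covered 30% of the way to its product bond order at the transition state. H9-N2 has covered 43% of the way to its product bond order. Then I take the bond that breaks. C9-H9 has covered 74% of the way to its product bond order. I set the three side by side. At the transition state, C9-H9 is further along than C9-C4, and C9-H9 is further along than H9-N2 at the transition state. One figure covers all of them. The three forming and breaking bonds have made 49% of their change in bond order on average at the transition state.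

That leaves the position of the saddle point on the path. The blind forecast that the transition state would be central holds: the saddle point is central.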